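Pentafluorophenyl member: `C[C:1]#[C:9]C.Fc1c(F)c(F)c([S:4][OH:7])c(F)c1F>>C/[CH:1]=[C:9](\C)[S@:4](c1c(F)c(F)c(F)c(F)c1F)=[O:7]`
Cyclobutyl member: `C[C:1]#[C:9]C.C1CC([S:4][OH:7])C1>>C/[CH:1]=[C:9](\C)[S@:4](C1CCC1)=[O:7]`
Read from left to right, both reactions drawn here are of one class: each is a syn addition of a sulfenic acid to an alkyne over five centres, giving the vinyl sulfoxide.

One thing differs between the pentafluorophenyl member and the cyclobutyl member: the group on S4. The pentafluorophenyl group is a six-carbon ring with a fluorine on each of five carbons; the sixth carbon is the point of attachment. The cyclobutyl group is a saturated four-carbon ring, attached through one of its carbons.

The rest is common to both. One molecule is the alkyne, a four-carbon chain with the triple bond in the middle: C1 and C9 are the alkyne carbons, and each carries a methyl group. The other is the sulfenic acid, with its chain running from the varied group to S4, then O7, then H7.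

Three drawn bond changes to keep straight: C1-H7 forms, C9-S4 forms, O7-H7 breaks. C1-C9 is triple in the alkyne and double in the product. The sulfur-oxygen bond is drawn single in the acid and double in the product.

Position of the change: the varied group sits directly on S4, a reacting atom that picks up the new bond to C9. The group's own bond to S4 neither forms nor breaks.

Products: in each vinyl sulfoxide, C1 carries the former H7 and a methyl group, and C9 carries a methyl group and S4. S4 holds O7 and the varied group.

Both media use one set of geometries, optimised in the gas phase; at 1.0 kcal/mol or less a gap counts as too close to call; both members' barriers are counted from the separated molecules; electronic energy and the level B3LYP-D3(BJ)/def2-SVP apply to every barrier here.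

In the gas phase the barrier is 12.9 kcal/mol for the pentafluorophenyl member and 10.8 kcal/mol for the cyclobutyl member: the two lie 2.1 kcal/mol apart, and the cyclobutyl member has the lower barrier.

In a conductor-like polarizable continuum model of toluene, the pentafluorophenyl member has a barrier of 14.1 kcal/mol and the cyclobutyl member one of 12.4 kcal/mol; the cyclobutyl member's is the lower by 1.7 kcal/mol.

From the gas phase to the conductor-like model of toluene the pentafluorophenyl member's barrier moves by +1.2 kcal/mol and the cyclobutyl member's by +1.6 kcal/mol; the cyclobutyl member's barrier less the pentafluorophenyl member's makes a gap of -2.1 kcal/mol before the change and of -1.7 kcal/mol after, a move of 0.4 kcal/mol.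

Over 274 counted pairs, made of 197 reactions of this class, the median size of a barrier's move is 1.8 kcal/mol, that of a gap's move 0.2 kcal/mol; 0.4 kcal/mol or less is the move of eight gaps in ten; taken over the 119 pairs whose gap is called in the gas phase: the same order in the conductor-like model of toluene in 111, the other order in none, too close to call in 8; this pair is one of those counted.

With a further pair of the class in view, what the gap is in the gas phase serves as the estimate in the conductor-like model of toluene, and eight of ten stay within 0.4 kcal/mol of that; against a gap's 0.2 kcal/mol, a barrier's own median move is 1.8 kcal/mol: twice as much or more; these numbers leave aside how near the continuum model comes to the truth.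

With 0.4 kcal/mol, the move of this pair's gap lies within the allowance of 0.4 kcal/mol; the pair's order holds: the cyclobutyl member has the lower barrier in the gas phase and in the conductor-like model of toluene.

How often such an estimate holds was counted on some computed cases of the class; for further cases it may hold less often.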